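At the reactant end of the path, before any bond has started to change, there is a single molecule, `O=C1CC[C@@H]1OC(F)(F)F`. With its reacting atoms labelled it is written `O=[C:3]1[CH2:8][CH2:2][C@@H:4]1OC(F)(F)F`.

How is this molecule built? Its ring holds four carbon atoms, which run from C3 to C8, on to C2, on to C4 and back to C3. C3 is the carbonyl carbon, and its doubly bonded oxygen stands outside the ring. C8 and C2 are methylene groups. C4 carries one hydrogen and one oxygen, and that oxygen carries a trifluoromethyl group.

What does the ring become? The reaction as drawn is `O=[C:3]1[CH2:8][CH2:2][C@@H:4]1OC(F)(F)F>>O=[C:3]=[CH2:8].FC(F)(F)O[CH:4]=[CH2:2]`.

The step drawn here, read from left to right, is a [2+2] cycloreversion of a cyclobutanone to a ketene and an alkene.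

Which bonds break? Two bonds break, C8-C2 and C4-C3, and both are bonds of the ring. They share no atom. Each of the four ring atoms therefore loses one ring neighbour and keeps the other.

What happens to the two ring bonds that remain? C8-C3 rises to a double bond. C2-C4 rises to a double bond. C3 and C8 leave with the carbonyl oxygen as the ketene `O=[C:3]=[CH2:8]`, where C3 stands between the oxygen and C8, doubly bonded to each. C4 and C2 leave as the alkene `FC(F)(F)O[CH:4]=[CH2:2]`, with the trifluoromethoxy group still on C4.

What do the reacting atoms bear? The two bonds that break differ here. C8-C2 joins two methylene groups, and each of its ends bears two hydrogens. C4-C3 joins the two ring atoms that bear something other than hydrogen: the carbonyl oxygen on C3, and the trifluoromethoxy group on C4. That group therefore stands on a ring atom next to the carbonyl carbon. C4 is also the stereocentre of the drawn reactant, while in the alkene it is a doubly bonded carbon with one hydrogen and the oxygen of that group. C2 ends as the methylene end of the alkene, and C8 as the methylene end of the ketene.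

How far along its path does the saddle point of this step lie, and where does that stand among steps of its class?

A bond's progress is the share made of its change in Wiberg bond order from end to end of the path; the energies, electronic, in the gas phase, at B3LYP-D3(BJ)/def2-SVP, count from the minimum at the reactant end of the path. The barrier comes to 52.3 kcal/mol, the reaction energy to +20.1 kcal/mol. The saddle point in numbers: C8-C2 2.46 Å (bond order 0.35) and C4-C3 1.78 Å (bond order 0.56). At the saddle point the two breaking bonds have come 52% of their way on the mean; its class, 32 steps computed alike, has a median of 52%, with eight of ten from 49% to 56%: this step lies inside that span. Of these steps the half with a reaction energy of +22.7 kcal/mol or under has its saddle points at a median of 51%, the other half at 52%: in this class the two halves do not part clearly; this step is of the less uphill half. Beside two other classes computed alike, from the most downhill on, each with its median reaction energy and the median of how far the bonds have come at its saddle points: 158 steps of the kind a 1,3-dipolar cycloaddition of an azimine to an alkyne: -51.5 kcal/mol, 30%; 142 steps of the kind a loss of carbon dioxide from a beta-lactone ([2+2] cycloreversion to an alkene): -14.7 kcal/mol, 59%; this step's own class, 32 steps: +22.7 kcal/mol, 52%. Of every 100 steps of this step's class 97 have the bond in C8-C2's place further along at the saddle point, 0 the one in C4-C3's place, and in 3 the two are level or no call can be made; in this step C8-C2 is the further along.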